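As drawn in `C[C:5]([CH3:6])=[C:1](C)[CH-:9][N+:8]#[C:10]c1ccccc1F>>C[C:5](=[CH2:6])/[C:1](C)=[CH:9]\[N:8]=[CH:10]\c1ccccc1F`, an aryl group with fluorine on its ortho carbon stands on C10, one hydrogen on C9, a methyl group on C1, and two methyl groups on C5, one of them being C6, which bears H6 among its three hydrogens. The step drawn here, read from left to right, is a [1,6] shift of hydrogen from a methyl group, cis to the dipole on the far carbon of the vinyl group, to the nitrile carbon of a C-vinyl nitrile ylide, giving a 2-azatriene. In the ylide, C9 bears the formal negative charge and N8 the formal positive charge; N8 is joined to C9 by a single bond and to C10 by a triple bond. C5 and C1 share a double bond, and C1 is linked to C9 by a single bond, so an unbranched chain of six atoms runs C6, C5, C1, C9, N8, C10 from the methyl carbon to the nitrile carbon. H6 passes from C6 to C10: the H6-C6 bond breaks and the H6-C10 bond forms. C6-C5 rises to a double bond, which leaves C6 as a methylene end with two hydrogens. C5-C1 drops to a single bond, and C1-C9 rises to a double bond. The carbon-nitrogen triple bond of the ylide appears as a double bond in the azatriene, a neutral molecule with no formal charges. C10, bare of hydrogen in the reactant, bears H6 and the aryl group in the product. The azatriene is drawn with C5 and N8 cis across C1-C9, and with C9 and the aryl group trans across the carbon-nitrogen double bond. The barriers told here are electronic energies, all at B3LYP-D3(BJ)/def2-SVP; no structure was relaxed in a solvent model: each such model acts on the gas-phase geometries as they are; as its zero a barrier has the reactant at its lowest located minimum. This step's barrier stands at 13.0 kcal/mol in a conductor-like polarizable continuum model of acetonitrile and at 13.6 kcal/mol in the SMD (solvation model based on density) continuum model of acetonitrile, a shift of +0.6 kcal/mol with the change of model. With 166 steps of this class counted, the same change of model shifts the barrier by +0.6 kcal/mol in the median, and by +0.5 kcal/mol to +0.8 kcal/mol in eight of ten; this step, itself counted, lies within that span. If a further step of this class is in question, to get the barrier in the SMD model of acetonitrile, add 0.6 kcal/mol to the one in the conductor-like model of acetonitrile, the margin being 0.2 kcal/mol (so far does the span reach from its median); the margin tells how well the one model's barrier can stand in for the other's, nothing on either model's accuracy. For the step at hand, 13.0 kcal/mol plus 0.6 kcal/mol gives 13.6 kcal/mol, the very value computed in the SMD model of acetonitrile, to the tenth; had nothing been added, 0.6 kcal/mol would lie between the two.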